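Bonds to make and break, by atom label, in this reaction: `[CH3:4][OH:6].C/[N:9]=[CH:8]/CC(F)(F)F>>[CH2:4]=[O:6].C[NH:9][CH2:8]CC(F)(F)F`. The step drawn here, read from left to right, is an uncatalysed transfer of two hydrogens from an alcohol to an imine.

The molecule on the left is methanol, `[CH3:4][OH:6]`, and its partner is an imine, `C/[N:9]=[CH:8]/CC(F)(F)F`. Two bonds form, H4-C8 and H6-N9. Two bonds break, H4-C4 and O6-H6. H4 is one of the three hydrogens on C4, the methanol carbon, and it passes from C4 to C8. H6 is the hydroxyl hydrogen on O6, and it passes from O6 to N9. C4 and O6 are neighbours, as are C8 and N9, so each molecule gives or takes its pair of hydrogens across one bond. C4-O6 rises to a double bond, which gives formaldehyde, `C=O`. C8-N9 drops to a single bond, which gives the amine `C[NH:9][CH2:8]CC(F)(F)F`. C8 carries one hydrogen in the imine and two in the amine. It also bears a methylene group, and that methylene carries the trifluoromethyl group. N9 bears a methyl group.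

As its zero a barrier has the separated molecules; the structures are the gas-phase ones throughout, and a solvent model is laid on them in single-point calculations; barriers are told in electronic energy, at B3LYP-D3(BJ)/def2-SVP. For this step the calculation gives a barrier of 19.7 kcal/mol in the gas phase and of 21.0 kcal/mol in a conductor-like polarizable continuum model of acetonitrile; the shift with the change of medium is +1.3 kcal/mol. Across the 167 steps counted in this class, the shift of the barrier has +1.3 kcal/mol as its median and +0.6 kcal/mol to +1.9 kcal/mol as the span of eight in ten; this step belongs to those counted and lies within that span. As for a further step of this class, the barrier in the conductor-like model of acetonitrile is estimated as the one in the gas phase plus 1.3 kcal/mol, the margin being 0.7 kcal/mol, the span's greatest distance from the median; the margin takes up the spread of the shift: how near a continuum model comes to a real solvent is another matter; more than half of the median shift is margin here (0.7 kcal/mol of 1.3 kcal/mol): the direction carries to a further step, the size much less so. Put to this step, the rule gives 19.7 kcal/mol plus 1.3 kcal/mol, or 21.0 kcal/mol: to the tenth the barrier computed in the conductor-like model of acetonitrile; the barrier in the gas phase, left as it is, lies 1.3 kcal/mol from the value computed in the conductor-like model of acetonitrile. With the geometries unchanged, a better level, ωB97M-V/def2-TZVP, gives this step a gas-phase barrier of 30.9 kcal/mol.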